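Bonds to make and break in `CCC[C:4]1=[C:8](C)[CH2:9][C:5](=[O:3])[CH2:1]1>>CCC[C:4]([C:8](C)=[CH2:9])=[CH2:1].[C-:5]#[O+:3]`: C9-C5 and C1-C5 break, and no new bond forms between atoms that are apart in the reactant. As drawn, from left to right, this step is a cheletropic loss of carbon monoxide from a cyclic ketone to a diene.

The reactant `CCC[C:4]1=[C:8](C)[CH2:9][C:5](=[O:3])[CH2:1]1` is a ring of five carbons. C5 is the carbonyl carbon, double-bonded to O3, and its two ring neighbours are the methylene carbons C9 and C1. C9 is joined to C8, C1 is joined to C4, and C4 and C8 share the ring's carbon-carbon double bond. C8 bears a methyl group and C4 bears an unbranched propyl group. Both substituents stand on the alkene carbons, and C5, C9 and C1 carry none. The two groups differ, so the ring is unsymmetrical as drawn: C9-C5 lies on the methyl side and C1-C5 on the propyl side, and they are two different bonds.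

C5 has nothing attached besides O3 and those two ring carbons, so breaking C9-C5 and C1-C5 frees C5 with O3 alone, as `[C-:5]#[O+:3]`. C5-O3, a double bond in the ketone, is drawn as a triple bond in carbon monoxide. The other four ring carbons stay joined as the open chain `[CH2:9]=[C:8](C)[C:4](=[CH2:1])CCC`: C9-C8 and C4-C1 each rise to a double bond, and C8-C4 drops to a single bond. C9 and C1 are now methylene ends, each keeping its two hydrogens, and no hydrogen moves in this step.

The geometries come from B3LYP-D3(BJ)/def2-SVP; the barriers, electronic energies in the gas phase, count from the reactant at its lowest located minimum. At B3LYP-D3(BJ)/def2-SVP this step's barrier is 56.7 kcal/mol, at B3LYP-D3(BJ)/def2-TZVP 53.2 kcal/mol: a move by -3.5 kcal/mol. Among the 378 steps of its class computed alike the median move is -3.5 kcal/mol; between -4.0 kcal/mol and -2.7 kcal/mol lie eight of ten: this step lies inside that span. In eight of ten or more of these steps the class's median, added to the barrier at B3LYP-D3(BJ)/def2-SVP, gave the barrier at B3LYP-D3(BJ)/def2-TZVP to within 0.8 kcal/mol: on a next step of the class computed alike allow for that much. For this step too the sum came within the allowance: 53.2 kcal/mol, 0.0 kcal/mol from its barrier at B3LYP-D3(BJ)/def2-TZVP.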